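Question: for the addition of `[N-:8]=[N+:9]=[CH:1]c1ccccc1` to `[CH:7]#[C:3]C(C)=O`, how does the computed barrier differ from one level of theory to another when the structures are kept as optimised?

The bonds change within a ring of five reacting atoms at the saddle point: C1, N9, N8, C7 and C3. In the labelled reaction `c1ccc([CH:1]=[N+:9]=[N-:8])cc1.CC(=O)[C:3]#[CH:7]>>CC(=O)[C:3]1=[CH:7][N:8]=[N:9][C@@H:1]1c1ccccc1` the first molecule carries the chain C1, N9, N8, with a phenyl group on C1, a formal positive charge on N9 and a formal negative charge on N8. The second molecule carries the triple bond C3-C7, with the acetyl group on C3 and a hydrogen on C7. Two bonds form: C1-C3 is a new bond, and N8-C7 is a new bond. Within the chain, C1-N9 drops to a single bond. In the alkyne, C3-C7 drops to a double bond. The product `CC(=O)C1=CN=N[C@@H]1c1ccccc1` is a five-membered heterocycle in which the carbon bearing the phenyl group has become a stereocentre.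

The saddle point and the minima on both sides were optimised at B3LYP-D3(BJ)/def2-SVP in the gas phase. Every other level enters as a single point on those structures. Three things are open. How high is the barrier at the level of the optimisation? What does each of the other levels give for it? By how much, and in which direction, does each differ from the level of the optimisation?

As a convention for what comes next, energies are given in electronic energy at B3LYP-D3(BJ)/def2-SVP in the gas phase, unless something else is named, and a barrier is counted from the separated molecules. For the barriers, on the geometries optimised at B3LYP-D3(BJ)/def2-SVP, the saddle point's and those of the minima on both sides, the barrier in electronic energy above the separated molecules in the gas phase comes to 6.0 kcal/mol at B3LYP-D3(BJ)/def2-SVP, 4.2 kcal/mol at B3LYP-D3(BJ)/6-31G(d), 8.5 kcal/mol at B3LYP-D3(BJ)/def2-TZVP, 7.1 kcal/mol at PBE0-D3(BJ)/def2-TZVP, 9.7 kcal/mol at ωB97X-D/6-311+G(d,p) and 11.8 kcal/mol at ωB97X-D/def2-TZVP.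

The reaction energies take the same order of levels. At the level of the optimisation the calculation finds a reaction energy of -53.0 kcal/mol in electronic energy between the separate, relaxed molecules of the two sides at B3LYP-D3(BJ)/def2-SVP in the gas phase. With the second basis set there is a reaction energy of -56.9 kcal/mol in electronic energy between the separate, relaxed molecules of the two sides at B3LYP-D3(BJ)/6-31G(d)//B3LYP-D3(BJ)/def2-SVP in the gas phase, and with the third a reaction energy of -47.4 kcal/mol in electronic energy between the separate, relaxed molecules of the two sides at B3LYP-D3(BJ)/def2-TZVP//B3LYP-D3(BJ)/def2-SVP in the gas phase. The next level yields a reaction energy of -57.6 kcal/mol in electronic energy between the separate, relaxed molecules of the two sides at PBE0-D3(BJ)/def2-TZVP//B3LYP-D3(BJ)/def2-SVP in the gas phase. The remaining two levels come to a reaction energy of -56.4 kcal/mol in electronic energy between the separate, relaxed molecules of the two sides at ωB97X-D/6-311+G(d,p)//B3LYP-D3(BJ)/def2-SVP in the gas phase and a reaction energy of -54.1 kcal/mol in electronic energy between the separate, relaxed molecules of the two sides at ωB97X-D/def2-TZVP//B3LYP-D3(BJ)/def2-SVP in the gas phase.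

Now the shifts of the barrier against the level of the optimisation, one level at a time. Going from B3LYP-D3(BJ)/def2-SVP to B3LYP-D3(BJ)/6-31G(d)//B3LYP-D3(BJ)/def2-SVP, in electronic energy in the gas phase, lowers the barrier, counted from the separated molecules, by 1.8 kcal/mol. Going from B3LYP-D3(BJ)/def2-SVP to B3LYP-D3(BJ)/def2-TZVP//B3LYP-D3(BJ)/def2-SVP, in electronic energy in the gas phase, raises the barrier, counted from the separated molecules, by 2.5 kcal/mol. Going from B3LYP-D3(BJ)/def2-SVP to PBE0-D3(BJ)/def2-TZVP//B3LYP-D3(BJ)/def2-SVP, in electronic energy in the gas phase, raises the barrier, counted from the separated molecules, by 1.1 kcal/mol. Going from B3LYP-D3(BJ)/def2-SVP to ωB97X-D/6-311+G(d,p)//B3LYP-D3(BJ)/def2-SVP, in electronic energy in the gas phase, raises the barrier, counted from the separated molecules, by 3.7 kcal/mol. Going from B3LYP-D3(BJ)/def2-SVP to ωB97X-D/def2-TZVP//B3LYP-D3(BJ)/def2-SVP, in electronic energy in the gas phase, raises the barrier, counted from the separated molecules, by 5.8 kcal/mol.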